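Look at the reactant, `C[C@@H:6]([CH:1]=O)[CH2:8][NH2:4]`, before anything else. C6 is the stereocentre, and it carries three carbon groups: a methyl group, the aldehyde carbon C1 and the methylene carbon C8. C8 in turn holds the primary amine nitrogen N4. So C1 and N4 sit on neighbouring carbons, joined through C6 and C8. Now look at the products, `C[CH:6]=[CH2:8]` and `O=[CH:1][NH2:4]`. What has to happen between the two drawings? One bond, N4-C1, forms. Two bonds break, C6-C1 and C8-N4. And C6-C8 rises to a double bond. You can name the four atoms involved: C1, C6, C8 and N4, and at the transition state they form a ring of four atoms. The aldehyde oxygen stays on C1, and the methyl group stays on C6.

That leaves you with questions the drawings alone leave open. How long are the three changing bonds at the saddle point? How far has each one come? How high is the barrier?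

The saddle point and the energies are the RGD1 data set's: electronic energies at B3LYP-D3/TZVP in the gas phase, each side as the set optimised it, each molecule on its own. The set assigned the saddle point to this reaction with a trained classifier and reports no path followed from it at a DFT level. Bond orders (Wiberg, IAO basis) and IAO charges are ours, at B3LYP-D3(BJ)/def2-SVP on the set's geometries.

Take the geometry to begin with. The optimised saddle point has lengths of 1.55 Å for N4-C1 and 1.88 Å for C6-C1 and 1.98 Å for C8-N4 at the transition state. What do the bond orders say about the new bond? In the calculation, N4-C1 stands at 67% of its change in bond order. And the two bonds that break? Here C6-C1 stands at 47% of its change in bond order, and C8-N4 stands at 55% of its change in bond order. For the two bonds at the aldehyde carbon, you can set the shares side by side: N4-C1 is further along than C6-C1 at the transition state. What about the carbon-carbon bond that becomes the alkene? The computed picture includes a bond order of 1.28 for C6-C8 at the transition state. Does the saddle point look like one side or the other? On that question, this is a central transition state, and the three forming and breaking bonds have made 56% of their change in bond order on average at the transition state. How evenly do the bonds share the change? The analysis returns a synchronicity of 0.91 at the transition state.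

Now you can ask about the energies. For the forward step, the calculation finds a barrier above the reactant that comes to 57.5 kcal/mol. How do the two sides compare? Setting the reactant against propene and formamide yields a reaction energy that comes to 1.2 kcal/mol. And for the way back, you have a reverse barrier above the separate products that comes to 56.3 kcal/mol.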